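The trifluoromethyl member: `CC(C)/[CH:2]=[S+:5]/[O-:1].C/[CH:3]=[CH:6]\C(F)(F)F>>CC(C)[C@H:2]1[S:5][O:1][C@@H:3](C)[C@H:6]1C(F)(F)F`. The 3-furyl member: `CC(C)/[CH:2]=[S+:5]/[O-:1].C/[CH:3]=[CH:6]\c1ccoc1>>CC(C)[C@@H:2]1[S:5][O:1][C@H:3](C)[C@@H:6]1c1ccoc1`. As drawn, from left to right, either reaction is a 1,3-dipolar cycloaddition of a sulfine (a thiocarbonyl oxide) to an alkene.

The single change between the two structures lies on C6 of the alkene: the trifluoromethyl member has there a trifluoromethyl group, one carbon carrying three fluorine atoms, and the 3-furyl member a 3-furyl group, a furan ring joined through a ring carbon that is not adjacent to the ring oxygen. The sulfine is the same molecule in both reactions. Its C2 carries one hydrogen and an isopropyl group and is double-bonded to S5, and S5, drawn with a positive charge, carries O1, drawn with a negative charge. In the alkene, C3 and C6 share the double bond, and C3 carries a methyl group and a hydrogen. Two bonds form in both reactions, C2-C6 and O1-C3, while C2-S5 and C6-C3 each drop to a single bond. The changed group therefore sits directly on a reacting atom, C6, the alkene carbon that gains the new bond to C2. Each product is a saturated five-membered ring, running O1, S5, C2, C6, C3 and back to O1, with no formal charges; C2 keeps the isopropyl group, C3 the methyl group and C6 the group that differs.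

The two barriers have the same kind of zero: the separated molecules; a gap is called only where it is larger than 1.0 kcal/mol; both kinds of energy are computed on one set of geometries, optimised at B3LYP-D3(BJ)/def2-SVP, with the harmonic frequencies from there; every barrier below is computed at B3LYP-D3(BJ)/def2-SVP in the gas phase; the zero-point-corrected energy is the electronic energy plus the zero-point energy of the harmonic vibrations. In electronic energy the calculation gives 4.7 kcal/mol for the trifluoromethyl member and 6.7 kcal/mol for the 3-furyl member; between the two lies a gap of 2.0 kcal/mol, the trifluoromethyl member being the lower. In the zero-point-corrected energy one finds a barrier of 6.3 kcal/mol for the trifluoromethyl member and of 8.2 kcal/mol for the 3-furyl member: the two lie 1.9 kcal/mol apart, and the trifluoromethyl member has the lower barrier. The trifluoromethyl member's barrier moves by +1.6 kcal/mol from electronic energy to the zero-point-corrected energy, the 3-furyl member's by +1.5 kcal/mol; the gap between the two, counted as the 3-furyl member's barrier less the trifluoromethyl member's, changes from +2.0 kcal/mol to +1.9 kcal/mol, by 0.1 kcal/mol. Over 436 counted pairs, made of 356 reactions of this class, a gap moves by 0.1 kcal/mol in the median where a barrier moves by 1.5 kcal/mol (sizes alone), and by 0.3 kcal/mol or less in eight pairs of ten; among the 297 pairs with a called gap in electronic energy the order is the same in the zero-point-corrected energy for 288, the other way round for none and too close to call for 9; this pair is one of those counted. Turning to a further pair of the class, what the gap is in electronic energy serves as the estimate in the zero-point-corrected energy, and eight of ten stay within 0.3 kcal/mol of that; against a gap's 0.1 kcal/mol, a barrier's own median move is 1.5 kcal/mol: twice as much or more; the 0.3 kcal/mol comes from the spread of the gaps' moves and says nothing of the error of the harmonic treatment. This pair's gap moves by 0.1 kcal/mol, within the allowance of 0.3 kcal/mol; and the order stands: the lower barrier is the trifluoromethyl member's in electronic energy and in the zero-point-corrected energy.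

How often such an estimate holds was counted on some computed cases of the class; for further cases it may hold less often.

The def2-SVP basis is too small for the bonds of oxidised sulfur. Outside that comparison, on the same geometries, the more reliable ωB97M-V/def2-TZVP gives electronic barriers of 17.7 kcal/mol for the trifluoromethyl member and 17.9 kcal/mol for the 3-furyl member. By those values the two barriers are too close to rank. With zero-point energy, by the same corrections as above, they become 19.3 kcal/mol for the trifluoromethyl member and 19.4 kcal/mol for the 3-furyl member, so there the two barriers are too close to rank.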